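Read off the drawing, the reactant `O=[CH:1][CH2:3][C:8](=O)[CH3:7]`, a keto aldehyde, carries an aldehyde group at C1 and a ketone group at C8, with the methylene carbon C3 bonded to both and the methyl carbon C7 as the other group on C8. As drawn, the step is `O=[CH:1][CH2:3][C:8](=O)[CH3:7]>>O=[C:8]=[CH2:7].O=[C:1]=[CH2:3].[H][H]`. Sorted by what happens to the bonds, this step stands with steps that start from one molecule, from two public data sets, recomputed at one level, in which likewise a hydrogen-hydrogen bond forms, a carbon-carbon bond breaks, two carbon-hydrogen bonds break and two carbon-carbon single bonds become double bonds. The sorting looks at the changing bonds and at which of them share an atom, at nothing beyond in the molecule; the members hold up to 8 non-hydrogen atoms.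

One molecule of the reactant is the whole starting point, and it holds four carbons in an open chain, C7, C8, C3 and C1, with an oxygen on each of C8 and C1. H1 is the aldehyde hydrogen on C1, H7 is one of the three hydrogens on C7, and C3 bears two hydrogens. At the saddle point the reacting atoms form a ring of six. C7-H7 breaks and C1-H1 breaks, and H7-H1 forms as the new bond. C8-C3 breaks, and the chain parts into two fragments of two carbons each. C7-C8 rises to a double bond, and C3-C1 rises to a double bond. New in the products are two molecules of ketene, `C=C=O` and `C=C=O`, in which C8 and C1 each bear a double bond to carbon and one to oxygen while C7 and C3 are methylene ends, and a molecule of dihydrogen, `[H][H]`.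

One level throughout, B3LYP-D3(BJ)/def2-SVP, geometries and harmonic frequencies included; 298.15 K, an ideal gas at 1 atm; in this class one molecule passes through the saddle point; each barrier is taken from the minimum at the reactant end of the path. Zero-point energy, thermal enthalpy and entropy all change on the way up; the first two changes, and minus the temperature times the third, make the electronic barrier a free energy of activation. In free energy the barrier of this step reads 85.8 kcal/mol, in electronic energy 92.0 kcal/mol: they differ by the correction, -6.2 kcal/mol. 32 steps counted for the class: a median correction of -7.0 kcal/mol, four in five between -8.3 kcal/mol and -5.2 kcal/mol; this step's correction lies inside that range. On a further step of the class take 7.0 kcal/mol off the electronic barrier and keep a margin of 1.8 kcal/mol: that held in at least four of five counted steps. Here: 92.0 kcal/mol less 7.0 kcal/mol leaves 85.0 kcal/mol, against 85.8 kcal/mol computed: 0.8 kcal/mol apart, inside the margin.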